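`C[C:7]([O:6][C@H:2](C1CC1)[CH:8]=[CH2:9])=[CH2:4]`

Six atoms carry every change of this step: C4, C7, O6, C2, C8 and C9, which at the saddle point form a ring of six atoms in the boat shape. The reactant `C[C:7]([O:6][C@H:2](C1CC1)[CH:8]=[CH2:9])=[CH2:4]` is an ether in which O6 links two unsaturated fragments. On one side, O6 is bonded to C7, which bears a methyl group and a double bond to the methylene carbon C4. On the other side, O6 is bonded to C2, which bears a cyclopropyl group and the vinyl unit C8-C9. The two methylene ends, C4 and C9, are the termini of this chain of six atoms.

Reading the product `C[C:7](=[O:6])[CH2:4][CH2:9]/[CH:8]=[CH:2]/C1CC1` against the reactant gives the bond changes. C4-C9 forms. O6-C2 breaks. C7-O6 rises to a double bond, giving the carbonyl group of a methyl ketone, while C4-C7 drops to a single bond. C2-C8 rises to a double bond, next to the untouched cyclopropyl ring, while C8-C9 drops to a single bond. The whole step reads `C[C:7]([O:6][C@H:2](C1CC1)[CH:8]=[CH2:9])=[CH2:4]>>C[C:7](=[O:6])[CH2:4][CH2:9]/[CH:8]=[CH:2]/C1CC1`.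

How high is the saddle point above the reactant, and how does that number depend on the level at which the energy is evaluated? The saddle point and the minima on both sides were optimised at one level only, and every other level is a single point on those structures. As a convention for the energies, the level is B3LYP-D3(BJ)/def2-SVP in the gas phase and the energies are given in electronic energy, unless something else is named; a barrier is counted from the reactant at its lowest located minimum.

The shifts come before the barriers, with the levels taken by name. With the dispersion term left out and the basis set exchanged, set against B3LYP-D3(BJ)/def2-SVP, B3LYP/6-31G(d)//B3LYP-D3(BJ)/def2-SVP moves the barrier, counted from the reactant at its lowest located minimum, by 0.7 kcal/mol, which counts as about the same, both in electronic energy in the gas phase. With only the basis set exchanged, set against B3LYP-D3(BJ)/def2-SVP, B3LYP-D3(BJ)/6-31G(d)//B3LYP-D3(BJ)/def2-SVP lowers the barrier, counted from the reactant at its lowest located minimum, by 1.1 kcal/mol, both in electronic energy in the gas phase. For the level with the triple-zeta basis set, set against B3LYP-D3(BJ)/def2-SVP, M06-2X/def2-TZVP//B3LYP-D3(BJ)/def2-SVP raises the barrier, counted from the reactant at its lowest located minimum, by 7.4 kcal/mol, both in electronic energy in the gas phase. For the remaining level, set against B3LYP-D3(BJ)/def2-SVP, PBE0-D3(BJ)/def2-SVP//B3LYP-D3(BJ)/def2-SVP raises the barrier, counted from the reactant at its lowest located minimum, by 3.5 kcal/mol, both in electronic energy in the gas phase.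

What, then, are the barriers themselves? In the calculation, keeping the structures of the saddle point and of the minima on both sides as B3LYP-D3(BJ)/def2-SVP gave them, the barrier in electronic energy above the reactant at its lowest located minimum in the gas phase is 26.7 kcal/mol at B3LYP-D3(BJ)/def2-SVP, 27.4 kcal/mol at B3LYP/6-31G(d), 25.6 kcal/mol at B3LYP-D3(BJ)/6-31G(d), 34.1 kcal/mol at M06-2X/def2-TZVP and 30.3 kcal/mol at PBE0-D3(BJ)/def2-SVP.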